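On the left of `COC(OC)[c:9]1[n:6][s:2][c:4](=O)[o:8]1>>COC(OC)[C:9]#[N+:6][S-:2].O=[C:4]=[O:8]`, a dimethoxymethyl group sits on ring carbon C9, and ring carbon C4 carries a carbonyl oxygen outside the ring. The step drawn here, read from left to right, is a loss of carbon dioxide from a 1,3,4-oxathiazol-2-one to a nitrile sulfide.

The starting material is a single molecule, `COC(OC)[c:9]1[n:6][s:2][c:4](=O)[o:8]1`: a five-membered ring of two carbons, one nitrogen, one sulfur and one oxygen, with no formal charge on any atom. The ring oxygen O8 joins C9 to C4, and S2 is the ring atom on the other side of C4. Two bonds break, C9-O8 and S2-C4, and both are ring bonds. Cutting them opens the ring at two places and leaves two fragments. No atoms that stand apart on the left become bonded on the right.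

One fragment holds C4, O8 and the carbonyl oxygen, and it is the carbon dioxide molecule `O=[C:4]=[O:8]`. In it, C4-O8 rises to a double bond, and C4 has a double bond to each oxygen. The other fragment is the open chain `COC(OC)[C:9]#[N+:6][S-:2]`. C9-N6 is drawn there as a triple bond. N6 carries a formal positive charge, and S2, at the end of the chain, carries a formal negative charge.

Energies, geometries and harmonic frequencies alike come from B3LYP-D3(BJ)/def2-SVP, gas phase; the class is one in which one molecule becomes two; both reaction energies are differences between the separate, relaxed molecules of the two sides, product side less reactant side; each species counts as an ideal gas at 1 atm, 298.15 K. A correction of -14.1 kcal/mol leads from this step's reaction energy of 15.1 kcal/mol in electronic energy to 1.0 kcal/mol in free energy. One molecule ends as two, so vibration has turned into free motion: the entropy term alone comes to -12.8 kcal/mol; zero-point energy and thermal enthalpy make up the other -1.3 kcal/mol of the correction. Over all 8,144 computed steps in which one molecule becomes two, whatever their class, none larger than 24 non-hydrogen atoms, -15.1 kcal/mol is the median correction, and from -17.1 kcal/mol to -13.3 kcal/mol lie four in five; for a similar step of a class not counted here: take 15.1 kcal/mol off its electronic reaction energy; margin 2.0 kcal/mol. That margin comes from the steps counted, most of which lose a small molecule, and does not hold for every class: many steps that split a molecule take off about 18 kcal/mol. -14.0 kcal/mol is the median correction of 261 counted steps of this one class; four in five of them lie from -14.4 kcal/mol to -13.8 kcal/mol; this step's own correction lies inside that range. The class's rule gives a further step's reaction energy in free energy as its electronic reaction energy less 14.0 kcal/mol, give or take 0.4 kcal/mol, as far as that range reaches from the median; the margins told here describe the correction's spread, not the reaction energy's accuracy. For this step the count of molecules alone leads to 0.0 kcal/mol, the calculation to 1.0 kcal/mol: a gap of 1.0 kcal/mol, inside the count's margin of 2.0 kcal/mol. By the class's median, 15.1 kcal/mol less 14.0 kcal/mol, the estimate for this step is 1.1 kcal/mol: a gap of 0.1 kcal/mol to the computed 1.0 kcal/mol, inside the class's margin of 0.4 kcal/mol; here the class's rule comes nearer.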